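Student: When `COC[C:7](=[O:8])[C:2](C)(C)[C:4](=[O:9])[O-:6]>>COC[C:7]([O-:8])=[C:2](C)C.[C:4](=[O:9])=[O:6]` runs, how high is the barrier, and what does the transition state look like?

Tutor: The forecaster reasoned from the structures alone that C4-C2 would break heterolytically and that the electron pair left on C2 would be pushed into the carbonyl at C7. It reasoned that O8 would end up with the negative charge. As drawn, from left to right, this step is a loss of carbon dioxide from a beta-keto carboxylate.

Let us read the drawing with care. C2 bears two methyl groups and joins the carboxylate carbon C4 to the ketone carbon C7, and C7 carries the methoxymethyl arm. In the drawing C4-C2 breaks, C2-C7 rises to a double bond, C7-O8 drops to a single bond and O6-C4 rises to a double bond. The negative charge is drawn on O6 on the left and on O8 on the right.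

Now the height of the barrier. The forecaster judged that a full carbon-carbon sigma bond would have to break with no bond forming alongside it. The forecaster reasoned that the two methyl groups should gain relief as C2 flattened toward a trigonal carbon. It expected the barrier to sit somewhat under that of an unsubstituted parent because those methyl groups should also make the enolate double bond more substituted and therefore somewhat more stable.

The forecaster pictured C4-C2 at the transition state as well stretched yet still short of a nonbonded separation. The forecaster reasoned that the fragmentation would be only mildly uphill and that charge transfer would spread over the coordinate. It concluded that the transition state should stand centrally between reactant and products.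

Now for the calculation: here the level is ωB97M-V/def2-TZVP//B3LYP-D3(BJ)/ma-def2-SVP (with p functions on hydrogen) in a conductor-like polarizable continuum model of water, energies are told in electronic energy and a barrier is measured from the reactant at its lowest located minimum, save where something else is named; the geometries were optimised in that medium too. Start with the two ends of the step, which stand apart by a reaction energy of 30.0 kcal/mol between the separate, relaxed molecules of the two sides, in electronic energy at ωB97M-V/def2-TZVP//B3LYP-D3(BJ)/ma-def2-SVP (with p functions on hydrogen) in a conductor-like polarizable continuum model of water. At this level, in electronic energy between separate molecules, the fragmentation is further uphill than the forecaster expected. For the climb itself, the calculation gives a barrier of 27.4 kcal/mol above the reactant at its lowest located minimum, in electronic energy at ωB97M-V/def2-TZVP//B3LYP-D3(BJ)/ma-def2-SVP (with p functions on hydrogen) in a conductor-like polarizable continuum model of water. The blind forecast of 24.0 kcal/mol for the barrier in electronic energy above the reactant at its lowest located minimum at ωB97M-V/def2-TZVP//B3LYP-D3(BJ)/ma-def2-SVP (with p functions on hydrogen) in a conductor-like polarizable continuum model of water proved 3.4 kcal/mol too low.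

Next comes the geometry of the breaking bond. The optimised structures show a C4-C2 distance of 1.57 Å at the reactant end of the path and a C4-C2 distance of 2.69 Å at the transition state. The forecast of 2.15 Å for C4-C2 proved 0.54 Å too short.

What about the electrons? The charges are IAO charges and the bond orders are of Wiberg's kind, in the IAO basis, at B3LYP-D3(BJ)/ma-def2-SVP (with p functions on hydrogen). At one end of the breaking bond the calculation shows 0.51 e on C4 at the reactant end of the path and 0.67 e on C4 at the transition state. The other end has -0.06 e on C2 at the reactant end of the path and -0.16 e on C2 at the transition state.

Turn then to the bond orders at the saddle point, where the computed structure has C4-C2 with a bond order of 0.09, and C4-C2 stands at 93% of its change in bond order. On the enolate side stand C2-C7 with a bond order of 1.50 and C7-O8 with a bond order of 1.33. On the carbon dioxide side stand O6-C4 with a bond order of 1.87 and C4-O9 with a bond order of 1.86. As to the look of the transition state, the blind forecast that the transition state would be central does not hold: this is a late transition state.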